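`C/[CH:4]=[CH:6]/[CH:8]=[CH:1]/Cl.C[N:2]=[O:3]>>C[C@H:4]1[CH:6]=[CH:8][C@@H:1](Cl)[N:2](C)[O:3]1`

`C/[CH:4]=[CH:6]/[CH:8]=[CH:1]/C=O.C[N:2]=[O:3]>>C[C@H:4]1[CH:6]=[CH:8][C@@H:1](C=O)[N:2](C)[O:3]1`

The two reactions drawn here belong to one class: read from left to right, each is a hetero-Diels-Alder reaction of a diene with a heterodienophile.

Swap one group and you have the other reaction: the chloro member carries a chlorine atom on C1 of the diene, and the formyl member carries a formyl group on that same carbon. Everything else in the two drawings is identical. Each diene is a chain of four carbons in the order C1, C8, C6, C4, with double bonds at the two ends, and C4 also bears a methyl group. The partner in both members is nitrosomethane: a methyl group on N2, and N2 double-bonded to O3. Two new bonds form, the same in both members: C1-N2 and C4-O3. As drawn, no bond breaks. C1-C8 drops to a single bond, C6-C4 drops to a single bond and N2-O3 drops to a single bond, while C8-C6 rises to a double bond. The changed group stands directly on C1, an atom that gains a bond. The carbon-oxygen double bond of the formyl group stays intact in the drawn product. Each product is a ring of six atoms, C1, N2, O3, C4, C6 and C8, with the methyl groups still on C4 and N2 and the chlorine atom or formyl group still on C1.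

The numbers compared are electronic energies at B3LYP-D3(BJ)/def2-SVP; the zero of both barriers is the separated molecules; a gap is called only where it is larger than 1.0 kcal/mol; both media use one set of geometries, optimised in the gas phase.

In the gas phase the barrier is 3.4 kcal/mol for the chloro member and 6.2 kcal/mol for the formyl member, a gap of 2.8 kcal/mol with the chloro member as the lower.

In a conductor-like polarizable continuum model of acetonitrile one finds a barrier of 5.2 kcal/mol for the chloro member and of 9.8 kcal/mol for the formyl member: the chloro member has the lower barrier, by 4.6 kcal/mol.

Going from the gas phase to the conductor-like model of acetonitrile, the barrier of the chloro member moves by +1.8 kcal/mol, that of the formyl member by +3.6 kcal/mol; the gap between the two, counted as the formyl member's barrier less the chloro member's, changes from +2.8 kcal/mol to +4.6 kcal/mol, by 1.8 kcal/mol.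

Across 501 counted pairs of 513 reactions in this class, barriers move by 0.9 kcal/mol in the median, gaps by 0.6 kcal/mol, each taken without its sign; in eight of ten pairs the gap moves by 1.3 kcal/mol at most; of the 350 pairs whose gap is called in the gas phase, the order in the conductor-like model of acetonitrile is the same in 322, the reverse in none and too close to call in 28; this pair is among those counted.

Turning to a further pair of the class, carry the gap over from the gas phase to the conductor-like model of acetonitrile unchanged and allow 1.3 kcal/mol, which covers eight cases of ten; against a gap's 0.6 kcal/mol, a barrier's own median move is 0.9 kcal/mol: more, but not twice as much; the 1.3 kcal/mol comes from the spread of the gaps' moves and says nothing of the error of the continuum model.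

Here the gap moves by 1.8 kcal/mol, which is beyond the allowance of 1.3 kcal/mol; the order of the two holds, with the chloro member the lower in the gas phase as in the conductor-like model of acetonitrile.

How often such an estimate holds was counted on some computed cases of the class; for further cases it may hold less often.

With the geometries unchanged, a better level, ωB97M-V/def2-TZVP, gives gas-phase barriers of 12.7 kcal/mol for the chloro member and 15.9 kcal/mol for the formyl member.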